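Start from the drawing. The reactant `C#[C:5][C:7]#[C:6]C=O` is a chain of two triple bonds joined through C5 and C7, with a terminal alkyne hydrogen at one end and an aldehyde group at the other. C5 carries the terminal alkyne carbon. C6 carries the aldehyde carbon. C7 sits between C5 and C6 and has no group of its own beyond these two neighbours.

The product `[CH-]=[C:5]1[C+:7]=[C:6]1C=O` keeps every atom. C6-C5 forms, and that closes a small ring out of C5, C7 and C6. In the drawing the terminal carbon outside the ring now has a formal negative charge and a double bond to C5, C6-C7 has dropped from a triple to a double bond, C7 has a formal positive charge, and the aldehyde group is still on C6. At the saddle point the reacting atoms form a ring of three atoms.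

The saddle point and the minima on both sides of it were optimised at B3LYP-D3(BJ)/def2-SVP; the other levels are single points on those structures.

Open questions at this point. How high is the climb at the geometry's own level? What do the two other levels give for the same climb? How much energy separates the two minima? And how large is each shift against the geometry's own level?

Convention for these notes: energies are given in electronic energy at B3LYP-D3(BJ)/def2-SVP in the gas phase, unless something else is named, and a barrier is counted from the minimum at the reactant end of the path.

Barriers come next. The calculation gives that, keeping the structures of the saddle point and of the minima on both sides as B3LYP-D3(BJ)/def2-SVP gave them, the barrier in electronic energy above the minimum at the reactant end of the path in the gas phase is 56.7 kcal/mol at B3LYP-D3(BJ)/def2-SVP, 57.5 kcal/mol at B3LYP/def2-SVP and 54.8 kcal/mol at M06-2X/def2-TZVP.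

Now the two ends of the path. At the geometry's own level the calculation gives a reaction energy in electronic energy between the minima at the two ends of the path at B3LYP-D3(BJ)/def2-SVP in the gas phase that comes to 55.8 kcal/mol. For the second level it gives a reaction energy in electronic energy between the minima at the two ends of the path at B3LYP/def2-SVP//B3LYP-D3(BJ)/def2-SVP in the gas phase that comes to 56.8 kcal/mol. The third level gives a reaction energy in electronic energy between the minima at the two ends of the path at M06-2X/def2-TZVP//B3LYP-D3(BJ)/def2-SVP in the gas phase that comes to 52.6 kcal/mol.

Then the shifts of the barrier, levels in the same order. The calculation finds that, in electronic energy in the gas phase, the change from B3LYP-D3(BJ)/def2-SVP to B3LYP/def2-SVP//B3LYP-D3(BJ)/def2-SVP moves the barrier, counted from the minimum at the reactant end of the path, by 0.8 kcal/mol, which counts as about the same. For the third level it finds that, in electronic energy in the gas phase, the change from B3LYP-D3(BJ)/def2-SVP to M06-2X/def2-TZVP//B3LYP-D3(BJ)/def2-SVP lowers the barrier, counted from the minimum at the reactant end of the path, by 1.9 kcal/mol.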